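Take the step as drawn: `FC(F)(F)[C:6]([O:4][C@H:5](Cc1ccccc1)[CH:1]=[CH2:9])=[NH:2]>>FC(F)(F)[C:6](=[O:4])[NH:2][CH2:9]/[CH:1]=[CH:5]\Cc1ccccc1`. Start at C6, which carries the trifluoromethyl group, a double bond to N2 and a single bond to O4. N2 has one hydrogen and nothing else beyond C6. O4 leads on to C5, and C5 holds a benzyl group, one hydrogen and the vinyl unit, C1 double-bonded to the methylene end C9. On the right-hand side the trifluoromethyl group is still on C6 and the benzyl group is still on C5, while the nitrogen now sits on that methylene end.

Reading across, N2-C9 forms and O4-C5 breaks. C6-O4 rises to a double bond and N2-C6 drops to a single bond. C5-C1 rises to a double bond and C1-C9 drops to a single bond. C5 is a stereocentre on the left and an alkene carbon on the right.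

The step drawn here, read from left to right, is a [3,3]-sigmatropic rearrangement of an allylic imidate to an amide (the Overman type).

The saddle point and the minima on both sides were optimised at B3LYP-D3(BJ)/def2-SVP, and every other level here is a single point on those geometries. At that saddle point the reacting atoms form a ring of six atoms, a chair. For someone planning to make the amide, the open questions are plain. How high is the barrier? How far does that number differ from level to level? And how much energy separates the two sides?

For what comes next, energies are given in electronic energy at B3LYP-D3(BJ)/def2-SVP in the gas phase, unless something else is named, and a barrier is counted from the reactant at its lowest located minimum.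

Now the shifts, one level at a time. Two of the other levels share a functional and differ in basis set, and the remaining two each have a functional of their own. For the one of that pair, going from B3LYP-D3(BJ)/def2-SVP to M06-2X/6-31G(d)//B3LYP-D3(BJ)/def2-SVP, in electronic energy in the gas phase, raises the barrier, counted from the reactant at its lowest located minimum, by 6.7 kcal/mol. For the other of the pair, going from B3LYP-D3(BJ)/def2-SVP to M06-2X/def2-TZVP//B3LYP-D3(BJ)/def2-SVP, in electronic energy in the gas phase, raises the barrier, counted from the reactant at its lowest located minimum, by 6.2 kcal/mol. For a third level, going from B3LYP-D3(BJ)/def2-SVP to PBE0-D3(BJ)/def2-SVP//B3LYP-D3(BJ)/def2-SVP, in electronic energy in the gas phase, raises the barrier, counted from the reactant at its lowest located minimum, by 3.8 kcal/mol. For the fourth, going from B3LYP-D3(BJ)/def2-SVP to ωB97X-D/def2-TZVP//B3LYP-D3(BJ)/def2-SVP, in electronic energy in the gas phase, raises the barrier, counted from the reactant at its lowest located minimum, by 4.3 kcal/mol.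

With the shifts in hand, the height itself comes next. With the saddle point and the minima on both sides kept as optimised at B3LYP-D3(BJ)/def2-SVP, the barrier in electronic energy above the reactant at its lowest located minimum in the gas phase comes to 34.4 kcal/mol at B3LYP-D3(BJ)/def2-SVP, 41.1 kcal/mol at M06-2X/6-31G(d), 40.6 kcal/mol at M06-2X/def2-TZVP, 38.2 kcal/mol at PBE0-D3(BJ)/def2-SVP and 38.7 kcal/mol at ωB97X-D/def2-TZVP.

Now the two sides of the step, from the imidate on the left to the amide on the right. The calculation has a reaction energy in electronic energy between the separate, relaxed molecules of the two sides at B3LYP-D3(BJ)/def2-SVP in the gas phase that comes to -18.3 kcal/mol. Next stands a reaction energy in electronic energy between the separate, relaxed molecules of the two sides at M06-2X/6-31G(d)//B3LYP-D3(BJ)/def2-SVP in the gas phase that comes to -16.0 kcal/mol. Then there is a reaction energy in electronic energy between the separate, relaxed molecules of the two sides at M06-2X/def2-TZVP//B3LYP-D3(BJ)/def2-SVP in the gas phase that comes to -15.5 kcal/mol. Beside these stands a reaction energy in electronic energy between the separate, relaxed molecules of the two sides at PBE0-D3(BJ)/def2-SVP//B3LYP-D3(BJ)/def2-SVP in the gas phase that comes to -19.3 kcal/mol. The set closes with a reaction energy in electronic energy between the separate, relaxed molecules of the two sides at ωB97X-D/def2-TZVP//B3LYP-D3(BJ)/def2-SVP in the gas phase that comes to -18.4 kcal/mol.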